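`C[C:9](N)=[O:1].[H]/N=[CH:7]/[CH2:6][NH2:8]`

Study notes on this step, as drawn: C9 of acetamide carries a methyl group and an amino group beside its double bond to O1, and in the second molecule the imine carbon C7 stands next to C6, a methylene carbon bearing the primary amine N8: `C[C:9](N)=[O:1].[H]/N=[CH:7]/[CH2:6][NH2:8]>>[NH:8]=[CH2:6].[H]/N=[CH:7]/[C:9](C)(N)[OH:1]`. A class here gathers steps in which the same bonds change; in this step a carbon-carbon bond forms, a hydrogen-oxygen bond forms, a carbon-carbon bond breaks, a hydrogen-nitrogen bond breaks, a carbon-nitrogen single bond becomes a double bond and a carbon-oxygen double bond becomes a single bond; its fellow members are steps that start from two molecules, from a public data set, recomputed here. Membership goes by the changing bonds and by which of them share an atom, not by what else the molecules bear; the largest member has 10 non-hydrogen atoms. The second molecule is a two-carbon chain with an imine at one end and an amine at the other. C7 bears one hydrogen and the imine nitrogen, which has a hydrogen of its own. C6 bears two hydrogens, and N8 also bears two, one of them H8. O1 is a carbonyl oxygen with no hydrogen on it. Between the two molecules, C7-C9 forms and C6-C7 breaks in the same step, so C7 changes its carbon neighbour from C6 to C9. H8 changes place too: N8-H8 breaks and H8-O1 forms. C9-O1 drops to a single bond and C6-N8 rises to a double bond. At the saddle point, C7, C9, O1, H8, N8 and C6 make a ring of six atoms. One product is methanimine, built from C6 and N8; in the other, C9 now bears a hydroxyl group at O1 and a new bond to C7. On geometries from B3LYP-D3(BJ)/def2-SVP throughout: electronic energies in the gas phase, with barriers from the separated molecules. This step's barrier is 70.4 kcal/mol at B3LYP/def2-SVP and 63.3 kcal/mol at B3LYP-D3(BJ)/def2-SVP: it moves by -7.1 kcal/mol. Of its class 98 steps are computed alike: for them that move has a median of -7.1 kcal/mol, and eight of ten lie between -8.4 kcal/mol and -5.4 kcal/mol: this step lies inside that span. What carries over to a next step computed alike is the barrier at B3LYP/def2-SVP plus the class's median, with an allowance of 1.7 kcal/mol, as an estimate of the barrier at B3LYP-D3(BJ)/def2-SVP: of the steps counted, eight of ten or more bear that out. Left as it stands, this step's 70.4 kcal/mol at B3LYP/def2-SVP lies 7.1 kcal/mol from its barrier at B3LYP-D3(BJ)/def2-SVP; adding the median gives 63.3 kcal/mol and leaves 0.0 kcal/mol: within the allowance. This step is itself among the 98 steps counted.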